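The bonds to find in `c1ccc([C:1]#[N+:2][CH2-:7])cc1.Fc1ccc([C:4]#[CH:9])cc1>>Fc1ccc([C:4]2=[CH:9][CH2:7][N:2]=[C:1]2c2ccccc2)cc1` are the new ones, C1-C4 and C7-C9. As drawn, from left to right, this step is a 1,3-dipolar cycloaddition of a nitrile ylide to an alkyne. Which molecules carry those atoms? On the left you have two of them. The nitrile ylide `[CH2-:7][N+:2]#[C:1]c1ccccc1` is a chain of three atoms, C1, N2 and C7, with a carbon-nitrogen triple bond at its phenyl-bearing end. Its formal charges are positive on N2 and negative on C7, and C7 is a methylene end. The alkyne `[CH:9]#[C:4]c1ccc(F)cc1` is terminal: C9 bears one hydrogen, and C4 bears a phenyl ring with a fluorine para to the alkyne. And on the right? You have one molecule, `Fc1ccc([C:4]2=[CH:9][CH2:7][N:2]=[C:1]2c2ccccc2)cc1`, with no formal charges. What do the new bonds link? C1-C4 ties the two aryl-bearing carbons to each other, and C7-C9 ties the methylene end to the terminal alkyne carbon. Does any bond break outright? Nowhere in the drawing does an atom part from a partner; two multiple bonds each give up one bond instead. C4-C9 drops to a double bond, and the carbon-nitrogen triple bond of the ylide drops to a double bond as well. The product holds a new five-membered ring of four carbons and one nitrogen. Walk round it once: N2, C1, C4, C9, C7, and back to N2. C7 is the one ring atom drawn with no multiple bond. The class is one in which two molecules become one; a single level serves throughout, B3LYP-D3(BJ)/def2-SVP in the gas phase, for geometries and harmonic frequencies too; each reaction energy is the difference between the separate, relaxed molecules of the two sides: what the product side has, less what the reactant side has; 298.15 K, every species an ideal gas at 1 atm. The correction of this step is +19.4 kcal/mol: its reaction energy is -91.0 kcal/mol in electronic energy and -71.6 kcal/mol in free energy. By itself the entropy term is +15.3 kcal/mol: of two molecules' translation and rotation only one molecule's is left in the product; zero-point energy and thermal enthalpy make up the other +4.1 kcal/mol of the correction. Over all 22,021 computed steps in which two molecules become one, whatever their class, none larger than 28 non-hydrogen atoms, around a median of +18.1 kcal/mol, four in five of the corrections lie from +16.1 kcal/mol to +19.7 kcal/mol; so a step of no known class is estimated by its electronic reaction energy plus 18.1 kcal/mol, with 2.0 kcal/mol as the margin. The margin is too narrow for some kinds of joining, though, whose correction is only about 15 kcal/mol. For the 296 steps counted in this class alone the correction has a median of +19.5 kcal/mol and spans +18.7 kcal/mol to +20.5 kcal/mol in four cases of five; this step lies inside that range. To estimate the reaction energy in free energy of a further step of this class, add 19.5 kcal/mol to its electronic reaction energy and allow 1.0 kcal/mol (how far that range reaches from its median); the two margins come from how far the corrections scatter; the error of the level itself is in neither. The coarser rule, worked on this step, gives -72.9 kcal/mol where the calculation has -71.6 kcal/mol: 1.3 kcal/mol apart, inside the coarser rule's margin of 2.0 kcal/mol. The class's rule, worked likewise: -91.0 kcal/mol plus 19.5 kcal/mol gives -71.5 kcal/mol, 0.1 kcal/mol from the computed -71.6 kcal/mol, inside the class's margin of 1.0 kcal/mol; of the two the class's rule lands nearer.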